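Start with the groups on and next to the reacting atoms in `[H]/N=C1/C[C@@H:4]2[CH-:7][N@H+:6]12>>[H]/N=C1/C[CH:4]=[CH:7][NH:6]1`. In this step a carbon-nitrogen bond breaks and a carbon-carbon single bond becomes a double bond; the steps of its class, steps that start from one molecule, taken from a public data set and computed anew, all share this pattern of bonds between the same elements. Membership goes by the changing bonds and by which of them share an atom, not by what else the molecule bears; the largest member has 10 non-hydrogen atoms.

Which groups sit at the reacting atoms? C4 carries one hydrogen and a methylene group. C7 carries one hydrogen and the formal negative charge. N6 carries one hydrogen and the formal positive charge, and its third carbon neighbour is the ring carbon that bears the imino group.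

How are these atoms joined in the starting molecule? C4, C7 and N6 are each bonded to the other two. N6-C4 also belongs to a ring of four atoms, completed by the methylene carbon and the carbon of the imino group. The two formal charges stand on neighbouring atoms, and the molecule as a whole is neutral.

Which bonds change? N6-C4 breaks, and C7-C4 rises to a double bond. At the saddle point the reacting atoms C4, C7 and N6 form a ring of three atoms.

What is new in the product? It has a ring of five atoms with a double bond between C4 and C7. Each of these two carbons bears one hydrogen, and N6 is a neutral nitrogen with its hydrogen.

Both barriers count from the minimum at the reactant end of the path, at B3LYP-D3(BJ)/def2-SVP in the gas phase, with geometries and harmonic frequencies of that level; in this class one molecule passes through the saddle point. The zero-point energy is the vibrational energy left at absolute zero; the saddle point's share less the starting point's is added to the electronic barrier. This step's barrier goes from 8.2 kcal/mol in electronic energy to 7.4 kcal/mol with zero-point energy: by -0.8 kcal/mol. Counted over 74 of the class's steps, the correction has a median of -1.1 kcal/mol; the middle four fifths reach from -1.4 kcal/mol to -0.7 kcal/mol; the step told here lies inside that range. With 1.1 kcal/mol taken off, the electronic barrier met the barrier with zero-point energy within 0.4 kcal/mol in at least four of five counted steps; the same serves for a further step of the class. Checked on this step itself: 7.1 kcal/mol from the rule, 7.4 kcal/mol from the calculation, a distance of 0.3 kcal/mol, inside the margin.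

How often such an estimate holds was counted on some computed cases of the class; for further cases it may hold less often.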